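Start with what sits on the reacting atoms. In the nitrile oxide `[CH:6]#[N+:3][O-:2]`, C6 carries one hydrogen and nothing else, N3 next to it has a formal plus charge, and O2 at the other end has a formal minus charge. The alkene `[CH2:7]=[CH:8]C(=O)OCC#N` has two different ends: C8 bears the ester group, whose alcohol side ends in a cyano group, and C7 is a bare methylene end.

For anyone making this ring, the question is which end of the nitrile oxide goes to which end of the alkene. Either way, a ring of five atoms closes. On the substituted carbon at carbon path, C6-C8 forms and O2-C7 forms, and the product is `N#CCOC(=O)[C@@H:8]1[CH:6]=[N:3][O:2][CH2:7]1`, with the ester group on the ring carbon bonded to C6. On the substituted carbon at oxygen path, C6-C7 forms and O2-C8 forms, and the product is `N#CCOC(=O)[C@H:8]1[CH2:7][CH:6]=[N:3][O:2]1`, with the ester group on the ring carbon bonded to O2. As drawn, C8-C7 drops to a single bond in both paths, and the triple bond C6-N3 becomes a double bond. The two rings hold the same atoms and differ in the place of the ester group.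

What would one expect from these structures alone? The forecaster mistakenly reasoned that the occupied frontier orbital of the dipole would have its larger coefficient on C6, whereas in a nitrile oxide that orbital's larger coefficient is on the oxygen. It reasoned that the empty frontier orbital of the alkene would have its larger coefficient on C7. From its mistaken premise about the dipole, the forecaster argued that the main interaction should join C6 to C7 and that O2 should then bond to C8. It expected partial negative charge to develop on C8, where the ester group should stabilise it. The forecaster judged that the other pairing would join ends that, on the same mistaken premise, it took to be mismatched, and would bring the dipole carbon toward the substituted alkene carbon. The forecaster expected that the substituted carbon at oxygen path would have the lower barrier.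

Now to the calculation: the level is ωB97M-V/def2-TZVP//B3LYP-D3(BJ)/def2-SVP in the gas phase and the energies are given in electronic energy, unless something else is named; a barrier is counted from the separated molecules. The blind forecast that the substituted carbon at oxygen path would have the lower barrier does not hold: the barrier in electronic energy above the separated molecules at ωB97M-V/def2-TZVP//B3LYP-D3(BJ)/def2-SVP in the gas phase on the substituted carbon at oxygen path, 10.8 kcal/mol, and that on the substituted carbon at carbon path, 11.6 kcal/mol, are about the same.

Next come the structures behind those barriers. On both paths the reacting atoms form a ring of five atoms at the transition state, and the ester carbonyl group is s-cis to the reacting double bond C8-C7. For the progress of the bonds, bond orders are Wiberg bond orders in the IAO basis, at B3LYP-D3(BJ)/def2-SVP. The optimised structure has 2.22 Å for C6-C8 and 2.18 Å for O2-C7 at the transition state of the substituted carbon at carbon path. C6-C8 has covered 30% of the way to its product bond order, and O2-C7 has covered 31% of the way to its product bond order. At the transition state of the substituted carbon at carbon path, O2-C7 and C6-C8 are about equally far along.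

Turning to the other pair of new bonds, the saddle point shows 2.14 Å for C6-C7 and 2.45 Å for O2-C8 at the transition state of the substituted carbon at oxygen path. C6-C7 has covered 33% of the way to its product bond order, and O2-C8 has covered 19% of the way to its product bond order. Set side by side, the transition state is early in both paths.

Back to the two barriers. The barrier in electronic energy above the separated molecules at ωB97M-V/def2-TZVP//B3LYP-D3(BJ)/def2-SVP in the gas phase of the substituted carbon at carbon path and that of the substituted carbon at oxygen path lie 0.8 kcal/mol apart, which counts as about the same. The substituted carbon at oxygen path and the substituted carbon at carbon path lie too close to name a winner.

The two products come next. The reaction energy in electronic energy between the separate, relaxed molecules of the two sides at ωB97M-V/def2-TZVP//B3LYP-D3(BJ)/def2-SVP in the gas phase on the substituted carbon at oxygen path, -45.8 kcal/mol, and that on the substituted carbon at carbon path, -45.3 kcal/mol, are about the same.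

The same two saddle points can also be read with the energies of the geometry optimisation: the barrier in electronic energy above the separated molecules at B3LYP-D3(BJ)/def2-SVP in the gas phase on the substituted carbon at oxygen path, 6.0 kcal/mol, is lower than that on the substituted carbon at carbon path, 7.6 kcal/mol.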